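One molecule is `[CH:9]#[N+:1][S-:4]`. C9 carries one hydrogen and is bonded to N1, which bears the formal positive charge, and N1 is bonded to S4, which bears the formal negative charge. The other molecule is `C[C:8](C)=[CH:2]c1ccoc1`. Its double bond joins C8, which bears two methyl groups, to C2, which bears one hydrogen and a furan ring.

Which atoms can pair up? C9 and S4 each bond to one carbon of the double bond, and there are two ways to assign them. On the methyl-bearing carbon at sulfur path, C9-C2 and S4-C8 form: `[CH:9]#[N+:1][S-:4].C[C:8](C)=[CH:2]c1ccoc1>>C[C:8]1(C)[S:4][N:1]=[CH:9][C@@H:2]1c1ccoc1`. On the methyl-bearing carbon at carbon path, C9-C8 and S4-C2 form: `[CH:9]#[N+:1][S-:4].C[C:8](C)=[CH:2]c1ccoc1>>C[C:8]1(C)[CH:9]=[N:1][S:4][C@H:2]1c1ccoc1`. Each product holds a five-membered ring. Next to the sulfur atom stands the dimethyl carbon in one ring and the furan-bearing carbon in the other. On both paths C2-C8 drops to a single bond and N1-C9 drops from a triple to a double bond.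

What might set the two pairings apart? The forecaster reasoned that on the methyl-bearing carbon at sulfur path C9 would meet the alkene carbon with a single flat ring. It thought that the sulfur bond would tolerate the two methyl groups on C8 better than a carbon-carbon bond would. The forecaster argued that on the rival path C9 would have to approach C8 between the two methyl groups. The forecaster expected that the methyl-bearing carbon at sulfur path would have the lower barrier.

The level is ωB97M-V/def2-TZVP//B3LYP-D3(BJ)/def2-SVP in the gas phase and the energies are given in electronic energy, unless something else is named; a barrier is counted from the separated molecules. On the two barriers, the blind forecast that the methyl-bearing carbon at sulfur path would have the lower barrier does not hold: the barrier in electronic energy above the separated molecules at ωB97M-V/def2-TZVP//B3LYP-D3(BJ)/def2-SVP in the gas phase on the methyl-bearing carbon at carbon path, 12.4 kcal/mol, and that on the methyl-bearing carbon at sulfur path, 11.5 kcal/mol, are about the same.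

How wide is the gap? The barrier in electronic energy above the separated molecules at ωB97M-V/def2-TZVP//B3LYP-D3(BJ)/def2-SVP in the gas phase of the methyl-bearing carbon at sulfur path and that of the methyl-bearing carbon at carbon path lie 0.9 kcal/mol apart, which counts as about the same. The methyl-bearing carbon at sulfur path and the methyl-bearing carbon at carbon path lie too close to name a winner.

What do the two transition states look like? For this question, charges are IAO charges and bond orders are Wiberg bond orders in the IAO basis, at B3LYP-D3(BJ)/def2-SVP. The transition state is early in both paths. The next matter is the balance between the two forming bonds on each path. In the calculation, the synchronicity at the transition state of the methyl-bearing carbon at sulfur path, 0.90, is larger than that at the transition state of the methyl-bearing carbon at carbon path, 0.80. The two paths are about the same in the mean share of their change in bond order that the two forming bonds have made and the charge on S4, all at the transition state.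

Where does charge sit on the carbon atoms? The methyl-bearing carbon at sulfur path shows -0.17 e on C2 at the transition state of the methyl-bearing carbon at sulfur path and 0.06 e on C8. The methyl-bearing carbon at carbon path shows -0.13 e on C2 at the transition state of the methyl-bearing carbon at carbon path and 0.01 e on C8. Turning to C9, the charge on C9 at the transition state of the methyl-bearing carbon at carbon path, -0.06 e, is more negative than that at the transition state of the methyl-bearing carbon at sulfur path, -0.03 e.

What of the two products? The reaction energy in electronic energy between the separate, relaxed molecules of the two sides at ωB97M-V/def2-TZVP//B3LYP-D3(BJ)/def2-SVP in the gas phase on the methyl-bearing carbon at carbon path, -51.0 kcal/mol, and that on the methyl-bearing carbon at sulfur path, -51.5 kcal/mol, are about the same.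

And the barriers at the geometry's own level? The barrier in electronic energy above the separated molecules at B3LYP-D3(BJ)/def2-SVP in the gas phase on the methyl-bearing carbon at carbon path, 7.0 kcal/mol, and that on the methyl-bearing carbon at sulfur path, 6.8 kcal/mol, are about the same.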